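`[Rh+2:4]<-1<-2<-3<-4(<-[n:5]5c(nccc5-c5cc6c(nc(NC(C)=O)s6)c[cH:3]5)Oc5ccccc5)([O:2]C(C(C)(C)C)=[O:1])<-[c]5(C)[c-]4(C)[c]3(C)[c]2([c]15C)C`

Next to Rh4 stand the ring nitrogen N5 of a pyrimidine that also carries a phenoxy group and, one ring further out, the aromatic carbon C3 of a benzothiazole with an acetylamino arm. The step, drawn whole, reads `[Rh+2:4]<-1<-2<-3<-4(<-[n:5]5c(nccc5-c5cc6c(nc(NC(C)=O)s6)c[cH:3]5)Oc5ccccc5)([O:2]C(C(C)(C)C)=[O:1])<-[c]5(C)[c-]4(C)[c]3(C)[c]2([c]15C)C>>[Rh+2:4]<-1<-2<-3<-45(<-[O:2]=C(C(C)(C)C)[OH:1])(<-[c]6([c]4(C)[c]3([c-]1([c]62C)C)C)C)<-[n:5]1c(ccnc1Oc1ccccc1)-c1cc2c(nc(NC(=O)C)s2)c[c:3]15`. The ligands of Rh4 at the start include pentamethylcyclopentadienyl and pivalate. In kind, the step is a metalation of an aromatic carbon by rhodium, with the proton passed to a bound carboxylate. By the drawing, Rh4-C3 and H3-O1 form, and C3-H3 breaks. The neural network potential OrbMol v2 supplied the energies and structures. The complex is a singly charged cation, computed without a counterion. This is one step of the cycle, from a complex treated as formed. Opening the carboxylate chelate comes before this step and is not in the barrier.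

A single bond joins the pyrimidine to the six-membered carbon ring of the benzothiazole, and C3 lies beside that joint on the carbon ring. The new link from the metal to C3 therefore completes a five-membered ring of Rh4, N5, two joint carbons and C3. O2 is the carboxylate oxygen on the metal, and O1 is its partner, which points away from Rh4 and receives H3. In the end drawing O2 stays on the metal as a carbonyl oxygen, and the whole acid remains a ligand.

How far from the metal does C3 stand before the step begins? At the start C3 touches Rh4, although the drawing gives no bond. Rh4-C3 is 2.61 Å in the starting form, 2.22 Å at the top of the barrier and 2.05 Å in the final form. Do the carbon-hydrogen and oxygen-hydrogen changes run together, or one after the other? In the starting form C3-H3 is 1.09 Å, at the top of the barrier 1.33 Å. At the top of the barrier H3-O1 is 1.33 Å, in the final form 0.98 Å. At the top of the barrier the angle C3-H3-O1 comes to 164°. Does the carboxylate loosen its hold on the metal as the hydrogen crosses? In the starting form Rh4-O2 is 2.04 Å, at the top of the barrier 2.10 Å, in the final form 2.17 Å. And does the nitrogen anchor stay in place while the ring closes? Rh4-N5 is 2.13 Å in the starting form, 2.11 Å at the top of the barrier and 2.10 Å in the final form. At the top of the barrier the angle N5-Rh4-C3 is 77°, in the final form 78°. At the top of the barrier the angle O2-Rh4-C3 comes to 101°.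

OrbMol v2 aims to copy ωB97M-V/def2-TZVPD; a small network taught at this level on similar steps corrected its electronic energies. Electronic energies include no zero-point energy, while a hydrogen moves in this step. What does the crossing cost, and what does it return? The scale is gas-phase electronic energy, from the first minimum. On this scale the step meets a barrier of 7.4 kcal/mol. A single starting conformer underlies the barrier. The step ends 9.1 kcal/mol below its start, which leaves 16.5 kcal/mol for the reverse step.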